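`C/[CH:4]=[C:8](/C)[C:1](=O)[O:3]N`

The ring of four reacting atoms at the saddle point, C1, O3, C4 and C8, is that of the reaction `C/[CH:4]=[C:8](/C)[C:1](=O)[O:3]N>>C[CH:4]([O:3]N)[C:8](C)=[C:1]=O`. In this step a carbon-oxygen bond forms, a carbon-oxygen bond breaks, a carbon-carbon single bond becomes a double bond and a carbon-carbon double bond becomes a single bond; the steps of its class, steps that start from one molecule, taken from two public data sets and computed anew, all share this pattern of bonds between the same elements. Of a structure only the changing bonds, and which of them have an atom in common, decide on membership; 10 non-hydrogen atoms is the largest member's size. The reactant is a hydroxylamine ester of an unsaturated carboxylic acid. Its alkene carbon C4 bears one hydrogen and a methyl group, and its partner C8 bears a second methyl group and the carbonyl carbon C1. As drawn, the two methyl groups stand on opposite sides of the double bond. C1 carries the carbonyl oxygen and the single-bonded oxygen O3, and O3 in turn carries the amino group through its bond to nitrogen. In the step, the C1-O3 bond breaks and a new C4-O3 bond forms. The C8-C4 bond drops to a single bond, while C1-C8 rises to a double bond. The product is a ketene: C1 now bears only its oxygen and the double bond to C8, and C4 is a saturated carbon bearing the oxygen O3 with its amino group.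

In this class one molecule passes through the saddle point; its barriers here are measured from the minimum at the reactant end of the path, at B3LYP-D3(BJ)/def2-SVP, gas phase, on that level's own geometries and harmonic frequencies. No vibration is ever at rest; what all of them keep at absolute zero is the zero-point energy, and its change enters the barrier. This step has an electronic barrier of 57.1 kcal/mol; with zero-point energy it stands at 55.2 kcal/mol: a correction of -1.9 kcal/mol. The class is counted over 284 steps: their median correction is -2.5 kcal/mol, and four in five of them fall between -3.2 kcal/mol and -1.6 kcal/mol; the step told here lies inside that range. To estimate a further step of this class, take 2.5 kcal/mol off its electronic barrier and expect to be within 0.9 kcal/mol, as for at least four in five counted steps. Here: 57.1 kcal/mol less 2.5 kcal/mol leaves 54.6 kcal/mol, against 55.2 kcal/mol computed: 0.6 kcal/mol apart, inside the margin.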